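`CCOC(=O)[C@H:3]([CH:2]=[CH2:1])[O:7][C:4]#[N:9]`

Which bonds change in this step, and what margin do I keep on a further step of the same class?

Start with the drawing, where C3 carries a hydrogen, the ethyl ester group, a vinyl group made of C2 and C1, and the cyanate oxygen O7: `CCOC(=O)[C@H:3]([CH:2]=[CH2:1])[O:7][C:4]#[N:9]>>CCOC(=O)/[CH:3]=[CH:2]/[CH2:1][N:9]=[C:4]=[O:7]`.

The step drawn here, read from left to right, is a [3,3]-sigmatropic rearrangement of an allylic cyanate or thiocyanate to an isocyanate or isothiocyanate.

On the left stands one molecule, an ethyl ester in which C3, the carbon next to the carbonyl, is a stereocentre. O7 links C3 to C4, and C4 ends in a triple bond to N9, so the cyano group hangs from oxygen. C2 bears one hydrogen, and C1, the methylene end, bears two.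

On the right stands an isomer of it, again an ethyl ester, now carrying an isocyanate group at the end of its chain. The new bond is N9-C1, and the bond that is gone is O7-C3. C1 is now joined to N9, while O7 is a terminal oxygen on C4. C3-C2 rises to a double bond, drawn trans, with the ester group on C3 and C1 on C2 on opposite sides of it. C2-C1 drops to a single bond. C4-O7 rises to a double bond. N9-C4, triple on the left, is double on the right. C3 is an alkene carbon on the right and no stereocentre.

Both levels are run on one set of geometries, from B3LYP-D3(BJ)/def2-SVP; a reaction energy is the difference between the reactant and the product, each at its lowest located minimum; electronic energies in the gas phase are used throughout.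

For this step the calculation gives a reaction energy of -37.8 kcal/mol at B3LYP-D3(BJ)/def2-SVP and of -32.7 kcal/mol at ωB97M-V/def2-TZVP, a shift of +5.1 kcal/mol.

Over 378 counted steps of this class, the same change of level shifts the reaction energy by +5.6 kcal/mol in the median, by +2.3 kcal/mol to +8.8 kcal/mol in eight of ten; among those counted, this step lies inside that span.

With a further step of this class in hand, add 5.6 kcal/mol to the value at B3LYP-D3(BJ)/def2-SVP, and the result estimates its reaction energy at ωB97M-V/def2-TZVP, give or take 3.3 kcal/mol (how far the span above reaches from its median); it is the shift's spread that the margin measures: how near either level comes to the true value is another matter.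

For this step the rule yields -37.8 kcal/mol plus 5.6 kcal/mol, that is -32.2 kcal/mol, where ωB97M-V/def2-TZVP gives -32.7 kcal/mol; 0.5 kcal/mol apart, inside the margin.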